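I start with the drawing. One partner is `O=[N+]([O-])/[CH:7]=[CH:3]/[CH:4]=[CH2:2]`. Its chain runs C7, C3, C4, C2. The nitro group sits on C7, and C2 is a bare methylene end. C3 and C4 carry only hydrogen. The other partner is `N#C[C:6]#[CH:1]`. The cyano group sits on C6, and C1 carries a hydrogen. C1 and C6 share a triple bond.

I have two chain ends and two ends of a triple bond. Each chain end must bond to one carbon of the triple bond. There are two ways to pair them, and that is the fork.

I write down the ortho way: `O=[N+]([O-])/[CH:7]=[CH:3]/[CH:4]=[CH2:2].N#C[C:6]#[CH:1]>>N#C[C:6]1=[CH:1][CH2:2][CH:4]=[CH:3][C@H:7]1[N+](=O)[O-]`. Here C2-C1 forms and C7-C6 forms. The carbon with the nitro group bonds to the carbon with the cyano group. The two groups end up on neighbouring ring carbons.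

Now the meta way: `O=[N+]([O-])/[CH:7]=[CH:3]/[CH:4]=[CH2:2].N#C[C:6]#[CH:1]>>N#C[C:6]1=[CH:1][C@H:7]([N+](=O)[O-])[CH:3]=[CH:4][CH2:2]1`. Here C2-C6 forms and C7-C1 forms. The nitro carbon bonds to the end of the triple bond that carries the hydrogen. C1 now stands between the two substituted ring carbons.

Both drawn products have a ring of six carbons. Both show these changes in the old chain. C4-C3 rises to a double bond. C2-C4 drops to a single bond. C3-C7 drops to a single bond. In the other partner, C1-C6 drops from a triple to a double bond. On both paths the reacting atoms form a ring of six atoms at the transition state. The pairing is what differs.

What can the structures alone say about the two paths? Here I borrow the reasoning of a forecaster who had no numbers at hand. The forecaster reasoned that C2 would be the carbon readiest to start a new bond. The forecaster reasoned that C1 would be the exposed end of the triple bond. The forecaster argued that the ortho path would join these two sites. The forecaster argued that C7 and C6 would then stand at the ends of the late bond, and that each of these centres would be stabilised by its own group. The forecaster thought that the polarisations of the partners would be aligned on this path, but was probably mistaken to see a polar match, since C2 and C1 are both electrophilic ends. The forecaster reasoned that the meta path would, on that same premise, set the polarisations against each other, and that C7 would be paired with an unstabilised carbon. The forecaster expected that the ortho transition state would lie below the meta one by a clear margin.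

Energies are given in electronic energy at ωB97M-V/def2-TZVP//B3LYP-D3(BJ)/def2-SVP in the gas phase and a barrier is counted from the separated molecules, unless something else is named. The blind forecast that the ortho path would have the lower barrier does not hold: the barrier in electronic energy above the separated molecules at ωB97M-V/def2-TZVP//B3LYP-D3(BJ)/def2-SVP in the gas phase on the meta path, 20.4 kcal/mol, is lower than that on the ortho path, 22.7 kcal/mol. On the size of the margin, the blind forecast of 2.0 kcal/mol for the gap by which the ortho path would lie below the other, both barriers taken in electronic energy above the separated molecules at ωB97M-V/def2-TZVP//B3LYP-D3(BJ)/def2-SVP in the gas phase, came out 4.3 kcal/mol too large.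

I take stock of the fork. The meta path is favoured over the ortho path, of the paths computed. In numbers, the barrier in electronic energy above the separated molecules at ωB97M-V/def2-TZVP//B3LYP-D3(BJ)/def2-SVP in the gas phase of the ortho path lies 2.3 kcal/mol above that of the meta path.

Now I look inside the two saddle points. The charges are IAO charges and the bond orders are of Wiberg's kind, in the IAO basis, at B3LYP-D3(BJ)/def2-SVP. On the ortho path, C2-C1 has made 38% of its change in bond order at the ortho transition state, and C7-C6 has made 17% of its change in bond order. At the ortho transition state, C2-C1 is further along than C7-C6. The meta structure has its own pair of numbers. On the meta path, C2-C6 has made 24% of its change in bond order at the meta transition state, and C7-C1 has made 33% of its change in bond order. Where do the two structures stand on their paths? The transition state is early in both paths.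

Next I read the two carbons of the triple bond. I find a charge of -0.14 e on C1 at the ortho transition state and a charge of -0.06 e on C6. Beside them stand a charge of -0.13 e on C1 at the meta transition state and a charge of -0.08 e on C6. I also check the chain ends. The two paths are about the same in the charge on C2 and the charge on C7, all at the transition state.

Then the two products. The reaction energy in electronic energy between the separate, relaxed molecules of the two sides at ωB97M-V/def2-TZVP//B3LYP-D3(BJ)/def2-SVP in the gas phase on the meta path, -65.5 kcal/mol, and that on the ortho path, -65.2 kcal/mol, are about the same. I take one more look at the barriers, with the method behind the geometries. The barrier in electronic energy above the separated molecules at B3LYP-D3(BJ)/def2-SVP in the gas phase on the meta path, 15.0 kcal/mol, and that on the ortho path, 15.6 kcal/mol, are about the same.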